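Start at the reactant end of the path, with two molecules and no bond between them. The drawing says what has to be accounted for: `[Cl:7][C:9][Cl:5].N#CC[C:1]#[CH:4]>>N#CC[C:1]1=[CH:4][C@@:9]1([Cl:7])[Cl:5]`

As drawn, from left to right, this step is an addition of a singlet carbene to an alkyne (a cyclopropene forms).

Read the two partners as you would read any scheme. The carbene `[Cl:7][C:9][Cl:5]` has one central carbon, C9, and that carbon carries two chlorine atoms, Cl7 and Cl5, and nothing else. The alkyne `[CH:4]#[C:1]CC#N` has two carbons in its triple bond. C4 is the terminal one and carries the hydrogen. C1 is the inner one and carries the methylene group, which in turn carries the cyano group. The two alkyne carbons have different neighbours, so the two contacts that C9 has to make are different contacts and each needs its own label.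

Now the right-hand side. The product `N#CC[C:1]1=[CH:4][C:9]1([Cl:7])[Cl:5]` holds a three-membered ring. Two bonds form, C9-C4 and C9-C1, and C9 ends up with four neighbours: C1, C4, Cl7 and Cl5. C4-C1, drawn as a triple bond on the left, is drawn as a double bond in the ring. The methylene and cyano groups are drawn the same on both sides of the arrow.

That leaves plain questions for anyone planning around this step. Where on the path does the transition state lie, and how high is it? Does the path run in a single go, or does it stop at something on the way? Do C9-C1 and C9-C4 change together or one after the other? And how far down does the whole step go?

To put numbers on this, note that the level is B3LYP-D3(BJ)/def2-SVP in the gas phase and the energies are given in electronic energy, unless something else is named; a barrier is counted from the complex of the two partners. The bond orders are of Wiberg's kind, in the IAO basis.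

What there is to look at along the way is the pair of distances from the carbene carbon to the two alkyne carbons, with the bond order beside each. Take a point on the climb: at 25% of the stretch of the path in which the bonds change the electronic energy at B3LYP-D3(BJ)/def2-SVP in the gas phase is 3.6 kcal/mol above the complex of the two partners, with C9-C4 at 2.69 Å (bond order 0.21), C9-C1 at 2.22 Å (0.22).

Where is the top of the climb? The transition state comes at 31% of the stretch of the path in which the bonds change. The height there comes out as a 3.8 kcal/mol barrier in electronic energy above the complex of the two partners at B3LYP-D3(BJ)/def2-SVP in the gas phase. Beside it stands a 7.5 kcal/mol barrier in electronic energy above the complex of the two partners at ωB97M-V/def2-TZVP//B3LYP-D3(BJ)/def2-SVP in the gas phase. Judged by how far the bond changes have come, the transition state is early. And the question of a stop on the way has its answer too: the path runs in one stage.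

Now the two new bonds, taken one at a time. C9-C1 reaches half of its change at 42% of the stretch of the path in which the bonds change, and C9-C4 reaches half of its change at 48% of that stretch.

Next go to the close of that stretch and read the same two distances and bond orders there. At 98% of the stretch of the path in which the bonds change the electronic energy at B3LYP-D3(BJ)/def2-SVP in the gas phase is 46.7 kcal/mol below the complex of the two partners, with C9-C4 at 1.72 Å (bond order 0.88), C9-C1 at 1.45 Å (1.02).

The point at 98% of that stretch is not the path's end: its energy stands 20.3 kcal/mol above the minimum at the product end of the path. The calculation gives a reaction energy of -67.0 kcal/mol in electronic energy between the minima at the two ends of the path at B3LYP-D3(BJ)/def2-SVP in the gas phase.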